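Start with what the forecaster could see: the structures, the bonds that change, the level and the medium, and no number of the calculation. You get the same view now: `C/[N+:3]([CH2-:5])=[CH:7]/[C:8](C)=[O:6].FC(F)(F)OC[C:1]#[CH:10]>>C[N:3]1[CH2:5][CH:10]=[C:1](COC(F)(F)F)[C@H:7]1[C:8](C)=[O:6]`. The step drawn here, read from left to right, is a 1,3-dipolar cycloaddition of an azomethine ylide to an alkyne. Partner A is `[CH2-:5]/[N+:3](C)=[CH:7]\[C:8](C)=[O:6]`, which bears N3, C5, O6, C7 and C8, and partner B is `[CH:10]#[C:1]COC(F)(F)F`, which bears C1 and C10.

Read the drawing with me. N3 carries a methyl group and two carbons, C5 and C7. C5 is a bare methylene end, and C7 bears the acetyl group, whose carbonyl is C8 with O6. In the alkyne, C10 is the terminal carbon and C1 carries the methylene of the ether. Two bonds form, C7-C1 and C5-C10. The product holds a five-membered ring.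

So what would you expect from the structures alone? The forecaster reasoned that the acetyl group would pull negative charge toward O6. It argued that C7 would be the less nucleophilic end of the dipole and that C5 would carry the larger share of the negative charge. The forecaster judged the alkyne to be only weakly polarised and took C10 to be the open end. C5 should therefore reach toward C10 first, and the C7-C1 distance should stay the longer of the two. The forecaster reasoned that an alkyne would bend only late and that both forming bonds would stay long.

And the barrier? The forecaster reasoned that the acetyl group would stabilise the dipole and that the alkyne would bring no activation. It argued that the dipole would have to give up some of that stabilisation before bonding set in. The forecaster pictured a transition state in the centre of the path.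

Now open the calculation, starting at the saddle point. The optimised structure has C7-C1 measuring 2.60 Å at the transition state. The forecast of 2.50 Å for C7-C1 is 0.10 Å shorter than the calculated value and counts as a hit. Turn to the other new bond, where you find C5-C10 measuring 2.25 Å. The forecast of 2.22 Å for C5-C10 is 0.03 Å shorter than the calculated value and counts as a hit. For comparison, the finished ring has C7-C1 measuring 1.52 Å at the product end of the path and C5-C10 measuring 1.50 Å.

How high is the climb? The setting, unless another is named: electronic energy, PBE0-D3(BJ)/def2-TZVP//B3LYP-D3(BJ)/def2-SVP, the gas phase, with a barrier measured from the complex of the two partners. One set of structures, the saddle point and the minima on both sides as optimised at B3LYP-D3(BJ)/def2-SVP, gives a barrier in electronic energy above the complex of the two partners in the gas phase of 8.3 kcal/mol at B3LYP-D3(BJ)/def2-SVP, 8.9 kcal/mol at B3LYP-D3(BJ)/def2-TZVP, 6.7 kcal/mol at PBE0-D3(BJ)/def2-SVP, 10.5 kcal/mol at ωB97X-D/def2-SVP and 7.1 kcal/mol at PBE0-D3(BJ)/def2-TZVP. The blind forecast of 16.0 kcal/mol for the barrier in electronic energy above the complex of the two partners at PBE0-D3(BJ)/def2-TZVP//B3LYP-D3(BJ)/def2-SVP in the gas phase lies 8.9 kcal/mol over the calculated value. For the whole step the calculation gives a reaction energy of -64.7 kcal/mol between the minima at the two ends of the path, in electronic energy at PBE0-D3(BJ)/def2-TZVP//B3LYP-D3(BJ)/def2-SVP in the gas phase.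

What does it cost to bend the two molecules into shape? The electronic distortion energy of partner A at B3LYP-D3(BJ)/def2-SVP in the gas phase, 7.8 kcal/mol, and that of partner B, 7.7 kcal/mol, are about the same. Between the bent partners the calculation finds an electronic interaction energy of -15.9 kcal/mol between the two distorted partners at the transition state at B3LYP-D3(BJ)/def2-SVP in the gas phase. Which orbital pair lies closer? The gap from the HOMO of partner A to the LUMO of partner B at B3LYP-D3(BJ)/def2-SVP, 5.2 eV, is smaller than the gap from the HOMO of partner B to the LUMO of partner A at B3LYP-D3(BJ)/def2-SVP, 6.7 eV.

Where does the charge go, and how far have the bonds come? Bond orders are Wiberg bond orders in the IAO basis and charges are IAO charges, at B3LYP-D3(BJ)/def2-SVP. At the saddle point, partner A has given up 0.11 e of charge at the transition state, and partner B has taken up 0.11 e of charge at the transition state. The structure shows C7-C1 with a bond order of 0.17 at the transition state and C5-C10 with a bond order of 0.30. In the alkyne unit you read C1-C10 with a bond order of 2.58. Put on a scale, C7-C1 stands at 17% of its change in bond order, and C5-C10 stands at 29% of its change in bond order. On average the two forming bonds stand at 23% of their change in bond order. Beside these stands a synchronicity of 0.74 at the transition state. The blind forecast that the transition state would be central does not hold: this is an early transition state.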